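Question: how does `CC#C[C@H]1CN1` rearrange to `CC1=C=CNC1`, and what does the path between them look like?

Start with what the drawn structures show. The reactant, with labels `C[C:4]#[C:9][C@@H:3]1[NH:2][CH2:6]1`, holds a ring of three atoms, N2, C3 and C6. N2 carries one hydrogen, C6 is a methylene group, and C3 carries one hydrogen and the alkyne. The alkyne carbon next to the ring is C9, and the other alkyne carbon, C4, carries a methyl group. In the product, `C[C:4]1=[C:9]=[CH:3][NH:2][CH2:6]1`, a ring of five atoms runs through C4, C9, C3, N2 and C6, and C9 stands between two double bonds. Two bonds make this difference as drawn: C4-C6 forms and C3-C6 breaks. The methylene group stays on N2 throughout. The reacting atoms C3, C9, C4 and C6 make up a ring of four atoms at the transition state.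

What would one expect from the structures alone? The forecaster reasoned that a shift of a saturated carbon across a propargylic unit should have no easy route in which both bonds change at once. It thought that the carbon-carbon bond of the small ring would be the weakest link, since the character developing at C3 could spread over the neighbouring unsaturated carbons. The forecaster therefore expected C3-C6 to stretch and give way before C6 swings over to C4, so that the path would run in two stages through one saddle point. The forecaster judged the product costly, because it pictured an allene forced into a ring of five atoms, and it inferred that the transition state should lie late. It concluded that opening the small ring could not pay for the cleavage and for the cyclic allene, so that the barrier should be high.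

Now the calculation. On conventions, unless something else is named, an energy here is an electronic energy at B3LYP-D3(BJ)/def2-SVP in the gas phase, and a barrier is counted from the minimum at the reactant end of the path. Also, the bond orders are of Wiberg's kind, in the IAO basis.

The place to look is the top of the path, where C6 sits between its old partner and its new one: at 51% of the stretch of the path in which the bonds change the electronic energy at B3LYP-D3(BJ)/def2-SVP in the gas phase is 76.6 kcal/mol above the minimum at the reactant end of the path, with C4-C6 at 1.98 Å (bond order 0.41), C3-C6 at 1.81 Å (0.39). This point is the saddle itself, and the climb comes out as a barrier of 76.6 kcal/mol in electronic energy above the minimum at the reactant end of the path at B3LYP-D3(BJ)/def2-SVP in the gas phase. A single-point energy on the same geometries yields a barrier of 73.8 kcal/mol in electronic energy above the minimum at the reactant end of the path at ωB97M-V/def2-TZVP//B3LYP-D3(BJ)/def2-SVP in the gas phase. Regarding the height, the blind forecast of 52.0 kcal/mol for the barrier in electronic energy above the minimum at the reactant end of the path at B3LYP-D3(BJ)/def2-SVP in the gas phase lies 24.6 kcal/mol under the calculated value. The blind forecast that the transition state would be late does not hold: judged by how far the bond changes have come, the transition state is central.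

Next, look at the product end of the path, and ask what remains of the old bond and how much of the new one is there. The computed path shows that at 97% of the stretch of the path in which the bonds change the electronic energy at B3LYP-D3(BJ)/def2-SVP in the gas phase is 54.9 kcal/mol above the minimum at the reactant end of the path, with C4-C6 at 1.60 Å (bond order 0.93), C3-C6 at 2.04 Å (0.06).

Do the two bonds change in turn or in a common stretch? As for the shape of the path, the blind forecast that the path would run in two stages does not hold: along the path the bonds change in one stage. Turning to the sequence: the forecast that C3-C6 would change before C4-C6 along the path has the numbers leaning its way: the bond orders at the saddle put C3-C6 ahead, though the lead is not large enough on every measure for a firm call.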